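Question: how does `[H]/N=[C:9]1\[O:8]C[C:1](C)=[C:7]1C` rearrange to `CC(=C=N)C1(C)CO1`, where on the path does the transition state lie, and how high is the barrier?

Begin with the drawn structures. The reactant is a five-membered ring. In it O8 is bonded to C9, and C9 carries the exocyclic imine nitrogen with its hydrogen. C9 is also joined to C7, which is double-bonded to C1, and each of these two carbons bears a methyl group. A methylene group links C1 back to O8. In the product O8 sits in a three-membered ring with C1 and that methylene carbon, and C9 stands between C7 and nitrogen with a double bond to each. The labelled reaction is `[H]/N=[C:9]1\[O:8]C[C:1](C)=[C:7]1C>>C[C:7]([C:1]1(C)C[O:8]1)=[C:9]=N`. C1-O8 forms and C9-O8 breaks. C7-C1 drops to a single bond, and C9-C7 rises to a double bond. The reacting atoms C1, C7, C9 and O8 make up a ring of four atoms at the transition state.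

What would one expect from the structures alone? The forecaster reasoned that a small ring is created and a cumulated unit replaces the imidate, so the product should lie well above the reactant. On that ground it expected a late transition state. The forecaster argued that the nitrogen lone pair, the neighbouring double bond and the two methyl groups would steady positive charge growing on C9. It thought that the closure at C1 would have no such help until C1 had become cationic, so the cleavage at C9 should come before the closure. The forecaster assumed that a charge-separated form would collapse at once in the gas phase, so the path should run in one stage. It also expected a high barrier, since conjugation would be lost and the cleavage would have to go a long way before closure could pay.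

Now the calculation. Two conventions apply throughout: unless something else is named, an energy here is an electronic energy at B3LYP-D3(BJ)/def2-SVP in the gas phase, and a barrier is counted from the minimum at the reactant end of the path, and the charges are IAO charges and the bond orders are of Wiberg's kind, in the IAO basis.

Follow the path from the reactant end and look at the two bonds to O8. 24% into the stretch of the path in which the bonds change, the electronic energy at B3LYP-D3(BJ)/def2-SVP in the gas phase stands at 57.9 kcal/mol above the minimum at the reactant end of the path; C1-O8 is 2.23 Å long (bond order 0.04), C9-O8 is 1.88 Å long (0.66). The next thing to look at is where O8 stands once the top of the path lies behind. 74% into that stretch the energy stands at 76.8 kcal/mol; C1-O8 is 1.86 Å long (bond order 0.62), C9-O8 is 2.46 Å long (0.10).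

Where is the top itself? The transition state comes at 55% of the stretch of the path in which the bonds change. On its position, the blind forecast that the transition state would be late does not hold: judged by how far the bond changes have come, the transition state is central.

How are the two bonds to O8 timed? C9-O8 is half changed at 37% of the stretch of the path in which the bonds change, and C1-O8 is half changed at 63% of that stretch. As for the sequence, the blind forecast that C9-O8 would change before C1-O8 along the path has the numbers leaning in its favour: they put C9-O8 ahead, though not by enough on every measure for a firm call.

How many stages does the path have? The forecast that the path would run in one stage holds: the path has a single stage.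

Last, the height. The path tops out with a barrier in electronic energy above the minimum at the reactant end of the path at B3LYP-D3(BJ)/def2-SVP in the gas phase that comes to 83.9 kcal/mol. A single-point energy on the same geometries yields a barrier in electronic energy above the minimum at the reactant end of the path at ωB97M-V/def2-TZVP//B3LYP-D3(BJ)/def2-SVP in the gas phase that comes to 86.7 kcal/mol. The blind forecast of 55.0 kcal/mol for the barrier in electronic energy above the minimum at the reactant end of the path at B3LYP-D3(BJ)/def2-SVP in the gas phase lies 28.9 kcal/mol under the calculated value.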